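Bonds to make, read off `Br[c:6]1[cH:7][cH:5]o[cH:9]1.CC1(C)CC(C)(C)[C:3]1=[S:2]>>CC1(C)CC(C)(C)[C:3]12[C@@H:9]1O[C@@H:5]([CH:7]=[C:6]1Br)[S:2]2`: C9-C3 and C5-S2; bonds to break outright: none. As drawn, from left to right, this step is a hetero-Diels-Alder reaction of a diene with a thiocarbonyl compound.

The left side holds two molecules. `Br[c:6]1[cH:7][cH:5]o[cH:9]1` is the diene, a furan with bromine on C6. The ring oxygen is bonded to C9 and to C5, and each of these two carbons carries a hydrogen. C9 is the direct neighbour of C6, while C5 is linked to C6 through C7, which also carries a hydrogen. `CC1(C)CC(C)(C)[C:3]1=[S:2]` is the thiocarbonyl compound, a cyclobutane in which C3 is double-bonded to S2. Both ring neighbours of C3 are carbons with two methyl groups each, and the remaining ring atom, across from C3, is a methylene.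

The right side is one molecule, `CC1(C)CC(C)(C)[C:3]12[S:2][C@@H:5]1[CH:7]=[C:6](Br)[C@H:9]2O1`. C3-S2 drops to a single bond. C9-C6 and C7-C5 each drop to a single bond, and C6-C7 rises to a double bond. A new ring closes through C3, C9, C6, C7, C5 and S2, and the oxygen bridges C9 and C5 across it. C3 is now a spiro centre, shared by the cyclobutane and the new ring. S2 now links C3 and C5 as a ring sulfur. C9 and C5 are both saturated carbons in the product, and each is drawn as a stereocentre.

The comparison is of electronic energies in the gas phase; one set of geometries, optimised at B3LYP-D3(BJ)/def2-SVP, serves both levels; by reaction energy is meant the difference between the separate, relaxed molecules of the two sides. This step's reaction energy is -4.5 kcal/mol at B3LYP-D3(BJ)/def2-SVP and 0.6 kcal/mol at B3LYP-D3(BJ)/def2-TZVP, a shift of +5.1 kcal/mol; the two levels give the reaction energy opposite signs. Over 160 counted steps of this class, the shift has a median of +5.4 kcal/mol, eight of ten from +4.4 kcal/mol to +6.3 kcal/mol; among those counted, this step lies inside that span. Given a further step of the class, its reaction energy at B3LYP-D3(BJ)/def2-SVP plus 5.4 kcal/mol stands for the one at B3LYP-D3(BJ)/def2-TZVP, usually to within 1.0 kcal/mol, that span's farthest reach from its median; the margin tells how well the one level can stand in for the other in this class, not how accurate either is. Worked on this step, -4.5 kcal/mol plus 5.4 kcal/mol makes 0.9 kcal/mol; the calculation at B3LYP-D3(BJ)/def2-TZVP has 0.6 kcal/mol, 0.3 kcal/mol away, inside the margin; the rule aside, 5.1 kcal/mol separates the value at B3LYP-D3(BJ)/def2-SVP from the value at B3LYP-D3(BJ)/def2-TZVP.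

How often such an estimate holds was counted on some computed cases of the class; for further cases it may hold less often.

This step's reaction energy is better taken from ωB97M-V/def2-TZVP, which on the same geometries gives -7.4 kcal/mol. In electronic energy the step is therefore downhill, not uphill.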